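What could the forecaster see, and what not? It had the two drawn structures, the list of bonds that change, and the level and the medium of the calculation. It had no number from the calculation.

The reactant is `C=[C:1]=[C:8](N)[N:9](C)[CH:3](C)C` and the product is `C=[C:1](/[C:8](N)=[N:9]/C)[CH:3](C)C`. In the reactant C3, the carbon that bears two methyl groups, is bonded to N9. In the product it is bonded to C1, the middle carbon of the allene unit. C3-N9 breaks and C3-C1 forms. C8 stands between N9 and C1 and carries an amino group. Between the drawings C8-C1 drops to a single bond and C8-N9 rises to a double bond. The reacting atoms C3, N9, C8 and C1 make a ring of four atoms at the saddle point.

What has to be known to guess a barrier from this alone? The forecaster reasoned that a shift of an alkyl group over three atoms in a four-membered arrangement should be electronically disfavoured. It reasoned that the saddle point would be polar, with the lone pair of N9 pushing toward C8 and C1 while C3 would leave with cation-like character. The forecaster thought that the two methyl groups on C3 should support positive charge, and, mistakenly, that the amino group on C8 should help to spread the negative charge (that group is a π donor on the middle atom of the N9-C8-C1 unit, so the charge cannot delocalise into it). The forecaster argued that these features would bring the barrier down, but that an ion-pair-like arrangement without a solvent would remain costly. On position, the forecaster expected heterolysis to dominate the saddle point, so that it should lean to neither side. Both partial bonds should be long, the forecaster thought, and the breaking one should be the shorter of the two.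

How long are the two partial bonds? The calculation gives lengths of 2.20 Å for C3-N9 and 2.49 Å for C3-C1 at the transition state.

How far has each bond changed there? A convention is needed for that question: bond orders are Wiberg bond orders in the IAO basis and charges are IAO charges, at B3LYP-D3(BJ)/def2-SVP on the data set's geometries. The calculation gives C3-N9 with a bond order of 0.35 at the transition state and C3-C1 with a bond order of 0.39. In shares of the change, C3-N9 has made 65% of its change in bond order, and C3-C1 has made 39% of its change in bond order. C3-N9 is further along than C3-C1 at the transition state. For the pair, on average the two forming and breaking bonds stand at 52% of their change in bond order at the transition state. The two bonds within the span show C8-C1 with a bond order of 1.19 and C8-N9 with a bond order of 1.51.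

Where does the charge sit? The calculation gives 0.03 e on C3, -0.25 e on C1 and -0.30 e on N9.

How high is the saddle point? The convention comes before the value: unless something else is named, an energy here is an electronic energy at B3LYP-D3/TZVP in the gas phase, and a barrier is counted from the reactant as the data set optimised it on its own. The RGD1 data set gives the energies, at B3LYP-D3/TZVP; ours, on the set's geometries, are the bond orders and charges, at B3LYP-D3(BJ)/def2-SVP; the set assigned the saddle point to this reaction with a trained classifier, and it reports no path followed from it at a DFT level. The data set lists this step in the opposite direction: the side told here as the reactant is the one that it lists as the product, and the barrier told here is counted from the data set's own energies of the saddle point and of that side. The calculation gives a barrier in electronic energy at B3LYP-D3/TZVP in the gas phase (above the reactant as the data set optimised it on its own) that comes to 62.0 kcal/mol. Between the two sides it gives a -29.8 kcal/mol reaction energy in electronic energy at B3LYP-D3/TZVP in the gas phase (between the molecules of the two sides, each as the data set optimised it on its own). For the way back it gives a 91.7 kcal/mol reverse barrier in electronic energy at B3LYP-D3/TZVP in the gas phase (above the product as the data set optimised it on its own).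

Now the verdicts, item by item. On the barrier: the blind forecast of 38.0 kcal/mol for the barrier in electronic energy at B3LYP-D3/TZVP in the gas phase (above the reactant as the data set optimised it on its own) was 24.0 kcal/mol too low. On the breaking bond: the blind forecast of 2.10 Å for C3-N9 at the transition state was 0.10 Å too short, which counts as a hit. On the forming bond: the forecast of 2.20 Å for C3-C1 was 0.29 Å too short. On the position of the saddle point: the blind forecast that the transition state would be central holds: the saddle point is central.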